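Bonds to make and break in `O=[C:3]=[CH:9]/[CH:4]=[C:1](/OC(F)(F)F)[CH:6]=[CH2:8]>>O=[C:3]1[CH2:8][CH:6]=[C:1](OC(F)(F)F)[CH:4]=[CH:9]1`: C3-C8 forms, and every other change is a change of bond order along the chain.

The step drawn here, read from left to right, is a six-electron ring closure of a dienylketene to a cyclohexa-2,4-dienone.

The left side is an open chain with a ketene at one end and a vinyl group at the other. C3 is the central ketene carbon: it has a double bond to oxygen and a double bond to C9, and it carries no hydrogen. C8 is the other end of the chain, a terminal methylene double-bonded to C6. C9, C4 and C6 each carry one hydrogen, and C1 carries the trifluoromethoxy group through its oxygen. The right side is a six-membered ring ketone whose ring atoms are C3, C9, C4, C1, C6 and C8. No bond is gone on that side. C3-C9 drops to a single bond, C4-C1 drops to a single bond and C6-C8 drops to a single bond. C9-C4 rises to a double bond and C1-C6 rises to a double bond. C3 is now the ketone carbon of the ring, and C8 is a ring methylene between C3 and C6.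

A reaction energy is the difference between the reactant and the product, each at its lowest located minimum; the geometries come from B3LYP-D3(BJ)/def2-SVP and stay the same at both levels; electronic energies in the gas phase are used throughout.

For this step the calculation gives a reaction energy of -24.1 kcal/mol at B3LYP-D3(BJ)/def2-SVP and of -21.7 kcal/mol at B3LYP-D3(BJ)/def2-TZVP; that is a shift of +2.4 kcal/mol.

Over 127 counted steps of this class, the shift has a median of +3.3 kcal/mol, eight of ten from +2.5 kcal/mol to +4.2 kcal/mol; this step is among those counted and lies under that span.

As to a further step of the class, add 3.3 kcal/mol to its reaction energy at B3LYP-D3(BJ)/def2-SVP to estimate the one at B3LYP-D3(BJ)/def2-TZVP, usually to within 0.9 kcal/mol, as far as that span reaches from the median; such a margin covers the move from one level to the other and says nothing of the error left at the second.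

On this step: -24.1 kcal/mol plus 3.3 kcal/mol gives -20.8 kcal/mol; at B3LYP-D3(BJ)/def2-TZVP the calculation gives -21.7 kcal/mol, a gap of 0.9 kcal/mol, inside the margin; a step beyond the span's end nearer the median can still lie inside the margin, which is the span's longer side.

How often such an estimate holds was counted on some computed cases of the class; for further cases it may hold less often.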